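In this case the groups on the reacting atoms can be read straight from the drawing. The diene `c1ccc(S/[CH:7]=[CH:4]/[CH:6]=[CH2:8])cc1` is a chain of four carbons with a phenylthio group on its terminal carbon C7; C7 is doubly bonded to C4, C4 is singly bonded to C6, and C6 is doubly bonded to the methylene end C8. The aldehyde `FC(F)[CH:2]=[O:5]` carries a difluoromethyl group on its carbonyl carbon C2, and O5 is doubly bonded to C2. One way of joining the two is `c1ccc(S/[CH:7]=[CH:4]/[CH:6]=[CH2:8])cc1.FC(F)[CH:2]=[O:5]>>FC(F)[C@@H:2]1[C@H:7](Sc2ccccc2)[CH:4]=[CH:6][CH2:8][O:5]1`. Two bonds form in either way of joining them, and a six-membered ring results. The fork lies in which ends meet. On the ortho paths C7-C2 and C8-O5 form, and the phenylthio and difluoromethyl groups end up on adjacent ring carbons. On the meta paths C8-C2 and C7-O5 form, and sulfur and oxygen end up on the same ring carbon. Whichever pair closes, C4-C6 rises to a double bond, C7-C4 and C6-C8 drop to single bonds, and C2-O5 drops to a single bond. Each closure comes in an endo and an exo form: the endo ortho path leads to `FC(F)[C@H]1OCC=C[C@H]1Sc1ccccc1`, the exo ortho path to `FC(F)[C@@H]1OCC=C[C@H]1Sc1ccccc1`, the endo meta path to `FC(F)[C@@H]1CC=C[C@H](Sc2ccccc2)O1` and the exo meta path to `FC(F)[C@H]1CC=C[C@H](Sc2ccccc2)O1`.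

The forecaster reasoned that the sulfur lone pair would let the diene donate to the aldehyde. It reasoned that a donor on C7 would place the diene's nucleophilic character chiefly on the remote terminus C8. It judged that the two fluorines would make C2 the electrophilic end of the aldehyde. The meta paths should therefore pair these two atoms, and the ring carbon holding sulfur and oxygen should help already in the forming bonds. The ortho paths would join the two most substituted atoms, and their polarity should be poorly matched. The forecaster expected that both ortho paths would lie clearly above both meta paths. The endo approach should let the difluoromethyl group interact with the developing C4-C6 double bond in the meta pair. The forecaster expected that endo meta would come lowest and exo meta a little above it. In the ortho pair the endo arrangement would force the difluoromethyl group toward the phenylthio group. The forecaster expected that exo ortho would lie below endo ortho, with endo ortho highest of all.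

Unless the sentence names something else, read every energy as electronic energy at ωB97M-V/def2-TZVP on geometries from B3LYP-D3(BJ)/def2-SVP in the gas phase and every barrier as measured from the separated molecules. The blind forecast that the barriers would rise in the order the endo meta path, the exo meta path, the exo ortho path and the endo ortho path holds as far as the calculation tells them apart: in rising order of the barrier in electronic energy above the separated molecules at ωB97M-V/def2-TZVP//B3LYP-D3(BJ)/def2-SVP in the gas phase: the endo meta path, 13.2 kcal/mol; the exo meta path, 14.6 kcal/mol; the endo ortho path, 23.3 kcal/mol, and the exo ortho path, 23.6 kcal/mol, about the same.

The bond orders are of Wiberg's kind, in the IAO basis, at B3LYP-D3(BJ)/def2-SVP. Take the meta mode of closure, where C8-C2 and C7-O5 are the new bonds. The calculation locates lengths of 1.93 Å for C8-C2 and 2.34 Å for C7-O5 at the transition state of the endo meta path, along with a synchronicity of 0.55 at the transition state of the endo meta path. At the transition state of the endo meta path, C7-O5 is less advanced than C8-C2, and on average the two forming bonds stand at 35% of their change in bond order at the transition state of the endo meta path. The transition state of the endo meta path is early. Its exo counterpart has lengths of 1.97 Å for C8-C2 and 2.26 Å for C7-O5 at the transition state of the exo meta path and a synchronicity of 0.60 at the transition state of the exo meta path. C8-C2 is further along than C7-O5 at the transition state of the exo meta path, while on average the two forming bonds stand at 35% of their change in bond order at the transition state of the exo meta path. The transition state of the exo meta path is early.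

Now the ortho mode of closure, with C7-C2 and C8-O5 as the new bonds. The calculation arrives at lengths of 2.09 Å for C7-C2 and 1.98 Å for C8-O5 at the transition state of the endo ortho path, joined by a synchronicity of 0.93 at the transition state of the endo ortho path. On average the two forming bonds stand at 43% of their change in bond order at the transition state of the endo ortho path, and the transition state of the endo ortho path is central. The exo counterpart has lengths of 2.14 Å for C7-C2 and 1.97 Å for C8-O5 at the transition state of the exo ortho path, with a synchronicity of 0.98 at the transition state of the exo ortho path. On average the two forming bonds stand at 41% of their change in bond order at the transition state of the exo ortho path, and the transition state of the exo ortho path is central.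

Between the two meta paths, the endo meta path is favoured over the exo meta path, of the paths computed, and the barrier in electronic energy above the separated molecules at ωB97M-V/def2-TZVP//B3LYP-D3(BJ)/def2-SVP in the gas phase of the endo meta path lies 1.4 kcal/mol below that of the exo meta path. Across the two modes of closure, the barrier in electronic energy above the separated molecules at ωB97M-V/def2-TZVP//B3LYP-D3(BJ)/def2-SVP in the gas phase of the endo ortho path lies 10.1 kcal/mol above that of the endo meta path. The four paths span a range of 10.4 kcal/mol between the lowest and the highest value of the barrier in electronic energy above the separated molecules at ωB97M-V/def2-TZVP//B3LYP-D3(BJ)/def2-SVP in the gas phase in the series.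

Does the share of bond-order change made at the transition state go along with the barrier here?

Among the four paths, in every pair that differs in both, the lower barrier in electronic energy above the separated molecules at ωB97M-V/def2-TZVP//B3LYP-D3(BJ)/def2-SVP in the gas phase goes with the smaller mean share of their change in bond order that the two forming bonds have made at the transition state; in one further pair the barrier differs though that share does not.

Turning to the products, in rising order of the reaction energy in electronic energy between the separate, relaxed molecules of the two sides at ωB97M-V/def2-TZVP//B3LYP-D3(BJ)/def2-SVP in the gas phase: the exo meta path, -33.9 kcal/mol, and the endo meta path, -33.2 kcal/mol, about the same; the exo ortho path, -30.6 kcal/mol, and the endo ortho path, -30.2 kcal/mol, about the same.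

Does the reaction energy go along with the barrier here?

Among the four paths, in every pair that differs in both, the lower barrier in electronic energy above the separated molecules at ωB97M-V/def2-TZVP//B3LYP-D3(BJ)/def2-SVP in the gas phase goes with the lower reaction energy between the separate, relaxed molecules of the two sides; in one further pair the barrier differs though the reaction energy does not.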